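Two bonds have to be made in `C/[N+:8]([CH2-:4])=[CH:3]/c1ccc(F)cc1.C[CH:5]=[CH2:1]>>C[N:8]1[CH2:4][C@H:5](C)[CH2:1][C@@H:3]1c1ccc(F)cc1`: C3-C1 and C4-C5. As drawn, C3-N8 drops to a single bond, and C1-C5 drops to a single bond. The step drawn here, read from left to right, is a 1,3-dipolar cycloaddition of an azomethine ylide to an alkene.

Take nothing on trust and read the atoms one at a time. N8 carries the formal positive charge and a methyl group, and it is bonded to both C3 and C4. C4 is a methylene end with the formal negative charge. C3 holds one hydrogen and the fluorophenyl ring. In the other partner, C1 is the terminal methylene, and C5 holds one hydrogen and a methyl group. What do the labels pair? C3 goes to C1, and C4 goes to C5, the carbon with the methyl group. Now count the ring in the drawn product: N8, C3, C1, C5 and C4, five atoms in all. The partner with the nitrogen brings three of them, C3, N8 and C4; the other partner brings two, C1 and C5. The fluorophenyl ring stands on C3 and the methyl group on C5, with C1 between them. The fluorine stays on its ring in the drawing, and the methyl group stays on N8. The transition state on this path is exo.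

Before any number is trusted, its terms have to be fixed. Barriers are counted from the complex of the two partners; unless something else is named they are given in electronic energy, in the gas phase, at B3LYP-D3(BJ)/def2-SVP. By bond order is meant the Wiberg bond order in the IAO basis, by charge the IAO charge. The path has a single stage.

Where does the transition state lie? The transition state comes at 37% of the stretch of the path in which the bonds change. The atoms to check there are C3 and C1, then C4 and C5. At 37% of the stretch of the path in which the bonds change the electronic energy at B3LYP-D3(BJ)/def2-SVP in the gas phase is 6.1 kcal/mol above the complex of the two partners, with C3-C1 at 2.47 Å (bond order 0.25), C4-C5 at 2.38 Å (0.29). How far have the two forming bonds come at the transition state? The two forming bonds have made 26% of their change in bond order at the transition state, on average: by that measure (under 40% early, over 60% late) it is early; where it lies on the way, in per cent of the stretch, is another measure.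

How high is the barrier? The calculation gives a barrier of 6.1 kcal/mol in electronic energy above the complex of the two partners at B3LYP-D3(BJ)/def2-SVP in the gas phase. Right beside it stands a barrier of 7.2 kcal/mol in electronic energy above the complex of the two partners at ωB97M-V/def2-TZVP//B3LYP-D3(BJ)/def2-SVP in the gas phase.

Beyond the transition state, what has become of C3-C1 and C4-C5? At 96% of the stretch of the path in which the bonds change the electronic energy at B3LYP-D3(BJ)/def2-SVP in the gas phase is 39.0 kcal/mol below the complex of the two partners, with C3-C1 at 1.80 Å (bond order 0.88), C4-C5 at 1.65 Å (0.93). From the point at 96% of that stretch the energy has 14.6 kcal/mol yet to fall to the minimum at the product end of the path. The step has a -53.6 kcal/mol reaction energy in electronic energy between the minima at the two ends of the path at B3LYP-D3(BJ)/def2-SVP in the gas phase. For steps of this kind the more reliable ωB97M-V/def2-TZVP puts the reaction energy about 9 kcal/mol lower than B3LYP-D3(BJ)/def2-SVP does, which would make it about -63 kcal/mol for this step.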